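Both sides of this step hold the same atoms in the same bonds: you keep the bromopyridine ring, the quinoline and the amide link between them. `c1cc2c(nc1)[c:4]([NH:5][C:1]([c:3]1[cH:7]cc(Br)c[n:8]1)=[O:2])ccc2` Which bond turns? The motion is a turn about the carbon-nitrogen bond in an N-aryl amide. You read it as C1-N5, the link from the carbonyl carbon to the nitrogen that carries H5 and, through C4, the quinoline. The energies and geometries were produced by a neural network potential named OrbMol v2.

The forecaster, given only the drawing and the motion, took the start for the ordinary amide arrangement, with C4 on the O2 side and H5 aimed at N8 while also sitting in the pocket beside the quinoline nitrogen, a forked internal hydrogen bond in a molecule able to lie flat. Turning about C1-N5 had to break the amide resonance and pull H5 away from N8, and the forecaster pictured a pyramidalising nitrogen at the saddle and a bond that had lost most of its double-bond character and grown longer. An aryl group on nitrogen normally lowered such a barrier, the forecaster reasoned, yet the lost hydrogen bonding pushed it back up, even with H5 keeping some contact with the quinoline nitrogen during the turn. At the end, H5 was placed beside O2 and the bulky quinoline faced the pyridine ring, which forced twisting and strain. With N8 lost as a partner and the dipoles of carbonyl and pyridine poorly placed, the forecaster judged this form well uphill. The bromine was dismissed as too remote to matter.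

What did the calculation find? In the form it leaves C4 stands on the side of O2, and in the form it reaches H5 does. The torsion O2-C1-N5-H5 is about 180° in the form it leaves, 75° at the saddle point and about 15° in the form it reaches, and the torsion angle O2-C1-N5-C4 goes from about 0° in the form it leaves to -71° at the saddle point and to about -165° in the form it reaches. At the saddle point C4 and H5 straddle the carbonyl plane and lean toward O2. What happens along the turning bond? In the form it leaves C1-N5 is 1.35 Å, at the transition state 1.42 Å, in the form it reaches 1.37 Å. The angle sum at N5 moves from 360° through about 350° at the saddle point to 360°. C1-O2 runs from 1.22 Å in the form it leaves to 1.20 Å at the saddle and to 1.22 Å in the form it reaches, and in the form it leaves C1-C3 is 1.51 Å, at the saddle point 1.50 Å, in the form it reaches 1.51 Å. What becomes of the pocket around H5? The distance H5···N8 is 2.2 Å in the form it leaves, 3.3 Å in the transition structure and 3.8 Å in the form it reaches. Does anything else move? The group joined through C1-C3 turns as well, and the twist about C1-C3 (zero when flat) goes from about 0° in the form it leaves to about 5° at the saddle point and to about 40° in the form it reaches.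

The potential was trained to match ωB97M-V in def2-TZVPD. Now for the energies, then: what does the turn cost you? Gas-phase electronic energy is meant, counted from the first minimum, where nothing else is named. The answer is a 22.1 kcal/mol barrier in electronic energy. The path was followed from one initial conformer. The same crossing carries a free energy barrier of 20.5 kcal/mol at 298 K (low modes treated after Grimme). Only one of the two paths over the top was calculated. The step ends 10.1 kcal/mol above its start in electronic energy, and in free energy at 298 K the end lies at 9.6 kcal/mol against the start. That end form then faces a return barrier of 12.0 kcal/mol in electronic energy.

And the forecast? On the barrier in electronic energy the forecaster gave 21.0 kcal/mol, which is 1.1 kcal/mol too low. On end minus start in electronic energy the forecaster gave 10.0 kcal/mol, which is 0.1 kcal/mol too low. For the axis at the saddle point the guess came to 1.43 Å, 0.01 Å too long.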